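Let me stand at the reactant end, where every bond is still as drawn. The step on the page is `C[S@:5](=O)c1ccco1.C[C:3](=[O:6])[O:8][OH:2]>>C[S@:5](=O)(c1ccco1)=[O:2].C[C:3]([OH:6])=[O:8]`. As drawn, from left to right, this step is an oxidation of a sulfoxide to a sulfone by a peracid.

I read the left side. Sulfur S5 carries a methyl group, one oxygen and a five-membered ring that holds an oxygen of its own. That is three groups on S5. The other partner has C3 with a methyl group, a double bond to O6 and a single bond to O8. O8 is joined to O2, and O2 carries H2.

Now the right side of the arrow. S5 bears a second oxygen, and that oxygen is O2. O8 stays on C3. The former H2 now stands on O6. I count the changes one by one. S5-O2 forms. O2-O8 breaks. O2-H2 breaks. H2-O6 forms. That makes two bonds formed and two broken. The drawing also shifts the carbon-oxygen bonds on C3: C3-O6 drops to a single bond, and O8-C3 rises to a double bond. The ring and the two methyl groups are drawn alike on both sides. So O2 passes from the peracid to sulfur, and H2 passes from O2 to O6.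

That is all the drawing gives me. Questions stay open, and I take them one at a time. I fix my terms now. Energies are given in electronic energy at B3LYP-D3(BJ)/def2-SVP in the gas phase, unless something else is named, and a barrier is counted from the complex of the two partners. The charges are IAO charges and the bond orders are of Wiberg's kind, in the IAO basis.

The atoms to watch are S5, O2, H2, O6 and O8. 4% into the stretch of the path in which the bonds change, the electronic energy at B3LYP-D3(BJ)/def2-SVP in the gas phase stands at 8.3 kcal/mol above the complex of the two partners; S5-O2 is 2.38 Å long (bond order 0.09), H2-O6 is 1.72 Å long (0.11), O2-H2 is 1.00 Å long (0.74), O2-O8 is 1.47 Å long (0.89).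

Where does the transition state lie? The transition state comes at 41% of the stretch of the path in which the bonds change.

How high does it stand? I write down a 15.7 kcal/mol barrier in electronic energy above the complex of the two partners at B3LYP-D3(BJ)/def2-SVP in the gas phase. Beside it I set a 24.5 kcal/mol barrier in electronic energy above the complex of the two partners at ωB97M-V/def2-TZVP//B3LYP-D3(BJ)/def2-SVP in the gas phase.

How far have the four bonds come at that saddle point? The four forming and breaking bonds have made 26% of their change in bond order at the transition state, on average: by that measure (under 40% early, over 60% late) it is early; where it lies on the way, in per cent of the stretch, is another measure.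

Do the bonds change together or one after the other? Along the path S5-O2 lags behind O2-O8. I keep O2-O8 as my reference bond and hold it against the others in turn. Along the path O2-O8 changes before H2-O6. Along the path O2-H2 lags behind O2-O8.

And the two bonds at H2? Along the path H2-O6 and O2-H2 change together. I note the overall form of the path as well. The path has a single stage.

Now I look at H2, O2 and O6 again, with S5-O2 and O2-O8 in view. 73% into the stretch of the path in which the bonds change, the electronic energy at B3LYP-D3(BJ)/def2-SVP in the gas phase stands at 7.3 kcal/mol above the complex of the two partners; S5-O2 is 1.79 Å long (bond order 0.70), H2-O6 is 1.48 Å long (0.27), O2-H2 is 1.10 Å long (0.58), O2-O8 is 2.11 Å long (0.18). The point at 73% of that stretch is not the path's end: its energy stands 68.8 kcal/mol above the minimum at the product end of the path. For the whole step I write down a reaction energy of -61.5 kcal/mol in electronic energy between the minima at the two ends of the path at B3LYP-D3(BJ)/def2-SVP in the gas phase. A basis as small as def2-SVP describes oxidised sulfur poorly. For steps of this kind the more reliable ωB97M-V/def2-TZVP puts the reaction energy about 14 kcal/mol lower than B3LYP-D3(BJ)/def2-SVP does, which would make it about -76 kcal/mol for this step.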